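A: The bonds to make and break, in `C/[N:6]=[CH:7]/[CH:4]=[CH:5]\[O:3][C:8](=O)C1OCCO1>>C[N:6](/[CH:7]=[CH:4]\[CH:5]=[O:3])[C:8](=O)C1OCCO1`: N6-C8 forms and O3-C8 breaks.

B: What else changes in the drawing?

A: C7-C4 rises to a double bond and C5-O3 rises to a double bond. N6-C7 drops to a single bond and C4-C5 drops to a single bond.

B: And what connects the two ends?

A: N6 carries a methyl group and is joined through C7, C4 and C5 to O3, which holds the acyl carbon C8. The acyl group carries a five-membered ring with two oxygen atoms, drawn alike on both sides.

B: Give the step its name.

A: The step drawn here, read from left to right, is a 1,5-shift of an acyl group from oxygen to nitrogen.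

B: Then what is open? How high is the saddle point between the two ends? Is that height one number or several? How does it respond to the kind of energy, to the level and to the medium?

A: Take the reference point to begin with: the level is ωB97M-V/def2-TZVP//B3LYP-D3(BJ)/def2-SVP in the gas phase and the energies are given in electronic energy, unless something else is named; a barrier is counted from the reactant at its lowest located minimum. The calculation gives a barrier in electronic energy above the reactant at its lowest located minimum at ωB97M-V/def2-TZVP//B3LYP-D3(BJ)/def2-SVP in the gas phase that comes to 9.1 kcal/mol.

B: Now the kinds of energy, one by one, starting from that bare electronic energy. Zero-point energy?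

A: Zero-point energy is the vibrational energy that a molecule keeps in its lowest vibrational state. With that term included, we have a barrier in electronic energy with zero-point energy above the reactant at its lowest located minimum at ωB97M-V/def2-TZVP//B3LYP-D3(BJ)/def2-SVP in the gas phase that comes to 8.8 kcal/mol.

B: Enthalpy?

A: Enthalpy brings a barrier in enthalpy above the reactant at its lowest located minimum at ωB97M-V/def2-TZVP//B3LYP-D3(BJ)/def2-SVP in the gas phase that comes to 8.1 kcal/mol.

B: Free energy?

A: Here we have a barrier in free energy (harmonic, 1 atm) above the reactant at its lowest located minimum at ωB97M-V/def2-TZVP//B3LYP-D3(BJ)/def2-SVP in the gas phase that comes to 10.5 kcal/mol.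

B: And with the low modes treated differently?

A: Then we have a barrier in free energy (low modes after Grimme, 1 atm) above the reactant at its lowest located minimum at ωB97M-V/def2-TZVP//B3LYP-D3(BJ)/def2-SVP in the gas phase that comes to 10.0 kcal/mol.

B: The standard state?

A: One answer is a barrier in free energy (harmonic, 1 M) above the reactant at its lowest located minimum at ωB97M-V/def2-TZVP//B3LYP-D3(BJ)/def2-SVP in the gas phase that comes to 10.5 kcal/mol. The other is a barrier in free energy (low modes after Grimme, 1 M) above the reactant at its lowest located minimum at ωB97M-V/def2-TZVP//B3LYP-D3(BJ)/def2-SVP in the gas phase that comes to 10.0 kcal/mol.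

B: How do those kinds of energy look at the level of the geometries?

A: There, going from electronic energy to electronic energy with zero-point energy at B3LYP-D3(BJ)/def2-SVP in the gas phase moves the barrier, counted from the reactant at its lowest located minimum, by 0.3 kcal/mol, which counts as about the same. Next, going from electronic energy to free energy (harmonic, 1 atm) at B3LYP-D3(BJ)/def2-SVP in the gas phase raises the barrier, counted from the reactant at its lowest located minimum, by 1.4 kcal/mol. For the low modes, going from electronic energy to free energy (low modes after Grimme, 1 atm) at B3LYP-D3(BJ)/def2-SVP in the gas phase moves the barrier, counted from the reactant at its lowest located minimum, by 0.9 kcal/mol, which counts as about the same.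

B: Keep the geometries and change the level. What then?

A: On the geometries optimised at B3LYP-D3(BJ)/def2-SVP, the saddle point's and those of the minima on both sides, the barrier in electronic energy above the reactant at its lowest located minimum in the gas phase comes to 7.4 kcal/mol at B3LYP-D3(BJ)/def2-SVP, 8.7 kcal/mol at M06-2X/6-311+G(d,p), 7.9 kcal/mol at ωB97X-D/def2-SVP and 9.1 kcal/mol at ωB97M-V/def2-TZVP.

B: And each against the geometry's own level?

A: Taking the first, in electronic energy in the gas phase, the change from B3LYP-D3(BJ)/def2-SVP to M06-2X/6-311+G(d,p)//B3LYP-D3(BJ)/def2-SVP raises the barrier, counted from the reactant at its lowest located minimum, by 1.3 kcal/mol. Taking the second, in electronic energy in the gas phase, the change from B3LYP-D3(BJ)/def2-SVP to ωB97X-D/def2-SVP//B3LYP-D3(BJ)/def2-SVP moves the barrier, counted from the reactant at its lowest located minimum, by 0.5 kcal/mol, which counts as about the same.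

B: The medium comes last. What does a continuum of solvent do to the barrier?

A: The calculation has two solvents, each with two continuum models. For the first solvent, going from the gas phase to a conductor-like polarizable continuum model of acetonitrile at B3LYP-D3(BJ)/def2-SVP, in electronic energy, lowers the barrier, counted from the reactant at its lowest located minimum, by 3.7 kcal/mol. In its second model, going from the gas phase to the SMD (solvation model based on density) continuum model of acetonitrile at B3LYP-D3(BJ)/def2-SVP, in electronic energy, lowers the barrier, counted from the reactant at its lowest located minimum, by 3.7 kcal/mol.

B: And the other solvent?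

A: Going from the gas phase to a conductor-like polarizable continuum model of toluene at B3LYP-D3(BJ)/def2-SVP, in electronic energy, lowers the barrier, counted from the reactant at its lowest located minimum, by 1.9 kcal/mol. In its second model, going from the gas phase to the SMD (solvation model based on density) continuum model of toluene at B3LYP-D3(BJ)/def2-SVP, in electronic energy, lowers the barrier, counted from the reactant at its lowest located minimum, by 1.8 kcal/mol.

B: Where does the step lead?

A: It closes with a reaction energy in electronic energy between the minima at the two ends of the path at B3LYP-D3(BJ)/def2-SVP in the gas phase that comes to -11.6 kcal/mol. The step shows a reaction energy in electronic energy between the minima at the two ends of the path at ωB97M-V/def2-TZVP//B3LYP-D3(BJ)/def2-SVP in the gas phase that comes to -10.7 kcal/mol.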